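`[N:9]([N:3]=[CH2:1])=[CH2:5].C[CH2:11][CH2:8][OH:4]`

I start with the bonds. H4-N3 forms. C11-C5 forms. O4-H4 breaks. C8-C11 breaks. That is the whole list of bonds made and broken, and I keep it in view.

Now the molecules. One partner is `[N:9]([N:3]=[CH2:1])=[CH2:5]`, a chain of four heavy atoms with a methylene group at each end. The other is `C[CH2:11][CH2:8][OH:4]`, an alcohol whose hydroxyl group sits on C8. The products are `[O:4]=[CH2:8]` and `C[CH2:11][CH2:5]/[N:9]=[NH+:3]/[CH2-:1]`.

I read the products against the reactants. O4 gives up H4 and keeps C8. C8 lets go of C11, so C8 and O4 leave as a small carbonyl compound, and C8-O4 rises to a double bond. The ethyl fragment that ends in C11 goes to C5. H4 goes to N3. As drawn, C5-N9 and C1-N3 drop to single bonds and N3-N9 rises to a double bond. N3 then carries a formal positive charge and C1 a formal negative one.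

I trace the atoms that take part: H4, N3, N9, C5, C11, C8, O4, and back to H4. That is a ring of seven atoms. C1 hangs outside it, on N3.

My questions are these. Where do the four bonds stand near the start of the stretch in which they change? Does the hydrogen leave O4 as it reaches N3? Where on the path does the top lie? How high is it?

Two conventions, stated once. First, by bond order is meant the Wiberg bond order in the IAO basis. Second, energies are given in electronic energy at B3LYP-D3(BJ)/def2-SVP in the gas phase, unless something else is named, and a barrier is counted from the complex of the two partners.

I begin at the reactant end and look at H4 between O4 and N3, and at C11 between C8 and C5. In the calculation, 2% into the stretch of the path in which the bonds change, the electronic energy at B3LYP-D3(BJ)/def2-SVP in the gas phase stands at 20.2 kcal/mol above the complex of the two partners; H4-N3 is 1.65 Å long (bond order 0.16), C11-C5 is 2.68 Å long (0.02), O4-H4 is 0.99 Å long (0.72), C8-C11 is 1.63 Å long (0.96).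

Next I ask about the hydrogen alone. It has one old partner and one new one. On this the computed path is clear: along the path H4-N3 and O4-H4 change together.

Now the top. I want its place along the stretch. The calculation finds that the transition state lies at 49% of the stretch of the path in which the bonds change.

Then I go past the top and look at the same four bonds again, with an eye on C11 and its two carbon neighbours. There, 74% into the stretch of the path in which the bonds change, the electronic energy at B3LYP-D3(BJ)/def2-SVP in the gas phase stands at 57.1 kcal/mol above the complex of the two partners; H4-N3 is 1.05 Å long (bond order 0.76), C11-C5 is 1.93 Å long (0.80), O4-H4 is 1.65 Å long (0.11), C8-C11 is 2.47 Å long (0.07).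

What remains is the height. The path's own top corresponds to a barrier of 73.3 kcal/mol in electronic energy above the complex of the two partners at B3LYP-D3(BJ)/def2-SVP in the gas phase. Single-point energies on the same geometries yield a barrier of 83.4 kcal/mol in electronic energy above the complex of the two partners at ωB97M-V/def2-TZVP//B3LYP-D3(BJ)/def2-SVP in the gas phase.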